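From `[N-:2]=[N+:4]=[O:5].N#CC[C:7]1=[CH:1]CCCC1>>N#CC[C@:7]12CCCC[C@H:1]1[O:5][N:4]=[N:2]2` the forecaster reasoned that the three-atom molecule on the left would be a sluggish reaction partner. As drawn, from left to right, this step is a 1,3-dipolar cycloaddition of nitrous oxide to an alkene. Partner A is `[N-:2]=[N+:4]=[O:5]`, which bears N2, N4 and O5, and partner B is `N#CC[C:7]1=[CH:1]CCCC1`, which bears C1 and C7. The drawing shows which atoms are involved. Partner A is a chain that runs N2, N4, O5, with N4 in the centre. Partner B carries a six-membered ring with one double bond, between C1 and C7. C1 carries one hydrogen, and C7 carries the cyanomethyl group. O5-C1 forms and N2-C7 forms, so a new five-membered ring of C1, C7, N2, N4 and O5 closes onto the six-membered one. C1-C7 drops to a single bond, and O5-N4 drops to a single bond. C7 ends up bonded to four atoms other than hydrogen.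

The forecaster reasoned that partner A would have low-lying frontier orbitals. It expected the linear framework to bend on the way to the ring, and that bending should add to the intrinsic barrier. The alkyl groups on partner B should help through the donor character of the alkene. The forecaster thought the cyano group two bonds from C7 would withdraw some of that density. It expected a further cost at C7 as this carbon became a quaternary center. The forecaster weighed these terms and guessed one value for the barrier.

For the distances the forecaster reasoned from the polarity of partner A. It reasoned that N2 would be the nucleophilic end and the better bond former, though it was probably mistaken about the polarity, since the nucleophilic end of nitrous oxide is normally the oxygen. O5 was thought to be reluctant to give up its lone-pair character. It also expected C1 to suit O5 as the electrophilic partner, probably another mistake, since the less substituted C1 would normally be the more nucleophilic end of the alkene, as O5 is of partner A. The forecaster concluded that N2-C7 should be shorter than O5-C1 at the transition state. The forecaster judged the step moderately exothermic. It reasoned that two pi bonds would become two sigma bonds, while the nitrogen-nitrogen double bond would stay in place. From this it inferred a transition state in the middle of the path, with substantial but incomplete bond formation.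

Now the height of the climb. The setting, unless another is named: electronic energy, ωB97M-V/def2-TZVP//B3LYP-D3(BJ)/def2-SVP, the gas phase, with a barrier measured from the separated molecules. The barrier in electronic energy above the separated molecules in the gas phase, always with the saddle point and the minima on both sides as optimised at B3LYP-D3(BJ)/def2-SVP, comes to 24.7 kcal/mol at B3LYP-D3(BJ)/def2-SVP, 29.5 kcal/mol at M06-2X/6-311+G(d,p), 34.0 kcal/mol at M06-2X/def2-TZVP, 29.6 kcal/mol at ωB97X-D/6-311+G(d,p) and 30.4 kcal/mol at ωB97M-V/def2-TZVP. The blind forecast of 27.0 kcal/mol for the barrier in electronic energy above the separated molecules at ωB97M-V/def2-TZVP//B3LYP-D3(BJ)/def2-SVP in the gas phase was 3.4 kcal/mol too low. For the two ends of the path, the calculation has a -11.7 kcal/mol reaction energy at ωB97M-V/def2-TZVP//B3LYP-D3(BJ)/def2-SVP in the gas phase, in electronic energy, between the separate, relaxed molecules of the two sides. The saddle point itself carries a single imaginary frequency of 450i cm-1. There the reacting atoms form a ring of five atoms. The optimised structure has O5-C1 at 2.11 Å at the transition state. The forecast of 2.25 Å for O5-C1 was 0.14 Å too long, which counts as a hit. On the nitrogen side stands N2-C7 at 2.00 Å. The forecast of 2.10 Å for N2-C7 was 0.10 Å too long, which counts as a hit. The closed ring offers the reference for both distances, with O5-C1 at 1.45 Å at the product end of the path and N2-C7 at 1.49 Å.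

Charges are IAO charges and bond orders are Wiberg bond orders in the IAO basis, at B3LYP-D3(BJ)/def2-SVP. Across the forming bonds, the bond order of N2-C7 at the transition state, 0.43, is larger than that of O5-C1, 0.33. Among the bonds already present in the partners stand O5-N4 with a bond order of 1.39 at the transition state, C1-C7 with a bond order of 1.42 and N2-N4 with a bond order of 2.07. Charge passes between the molecules as well: partner A has taken up 0.19 e of charge at the transition state, and partner B has given up 0.19 e of charge at the transition state. The motion over the saddle point involves both new contacts: of the stretching of the two forming bonds in the imaginary mode, O5-C1 makes up 42%, and of the stretching of the two forming bonds in the imaginary mode, N2-C7 makes up 58%. Along the path the bonds change in one stage. How far have the forming bonds come? O5-C1 has made 36% of its change in bond order at the transition state, and N2-C7 has made 46% of its change in bond order. On average the two forming bonds stand at 41% of their change in bond order, with a synchronicity of 0.88 at the transition state. Where on the path does the saddle point stand? The blind forecast that the transition state would be central holds: the transition state is central.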